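`C=C[C:7]#[N+:3][O-:1].CC[C:4](C)=[S:6]>>C=C[C:7]1=[N:3][O:1][C@:4](C)(CC)[S:6]1`

`C=C[C:7]#[N+:3][O-:1].C[C:4](c1ncco1)=[S:6]>>C=C[C:7]1=[N:3][O:1][C@@:4](C)(c2ncco2)[S:6]1`

The pair shown is made of two reactions of a single class: from left to right as drawn, a 1,3-dipolar cycloaddition of a nitrile oxide to a thiocarbonyl group each time.

A single group separates the two structures: the ethyl member has an ethyl group on C4, and the oxazol-2-yl member has in its place an oxazol-2-yl group, bonded to C4 through the ring carbon between the ring nitrogen and the ring oxygen. On the left-hand side of each reaction stand two molecules: the nitrile oxide, with a vinyl group on C7, a formal positive charge on N3 and a formal negative charge on O1, and the thiocarbonyl compound, in which C4 is double-bonded to S6. On the right-hand side of each stands one molecule, built around a five-membered ring of C7, N3, O1, C4 and S6. The right-hand side has two bonds that the left-hand side lacks, C7-S6 and O1-C4. C7-N3, drawn as a triple bond on the left, is a double bond on the right, and S6-C4 drops to a single bond. The formal charges on N3 and O1 are gone. The changed group is bonded directly to C4 on each side: an atom whose bonds change, the thiocarbonyl carbon on the left and the ring carbon bonded to O1 and S6 on the right.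

Right-hand side less left-hand side, taken between the separate, relaxed molecules of the two sides: that is either member's reaction energy; neither the kind of energy nor the level changes: each number is an electronic reaction energy at B3LYP-D3(BJ)/def2-SVP; the same structures, those optimised in the gas phase, are used in both media; two reaction energies within 1.0 kcal/mol of each other are too close to call; otherwise the more negative one is named as the lower.

In the gas phase the reaction energy of the ethyl member is -42.8 kcal/mol and that of the oxazol-2-yl member -35.7 kcal/mol: the ethyl member is lower in reaction energy by 7.1 kcal/mol.

The reaction energies in a conductor-like polarizable continuum model of acetonitrile are -40.4 kcal/mol (the ethyl member) and -33.6 kcal/mol (the oxazol-2-yl member); the ethyl member's reaction energy is the lower of the two, by 6.8 kcal/mol.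

The difference, the oxazol-2-yl member's reaction energy less the ethyl member's, is itself a reaction energy: that of a formal exchange, the oxazol-2-yl member's reaction run forwards and the ethyl member's run backwards.

The ethyl member's reaction energy shifts by +2.4 kcal/mol between the gas phase and the conductor-like model of acetonitrile; the oxazol-2-yl member's shifts by +2.1 kcal/mol; with its sign, the difference is +7.1 kcal/mol before and +6.8 kcal/mol after the change, 0.3 kcal/mol apart.

Within the class (83 counted pairs from 59 reactions), by size, reaction energies shift by 2.1 kcal/mol in the median and differences change by 0.2 kcal/mol; eight in ten differences change by no more than 0.9 kcal/mol; a lower member is named in the gas phase in 55 pairs; in the conductor-like model of acetonitrile that member stays lower in 53, gives way in none, and the call is too close in 2; that count includes this pair.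

In the case of one more pair from this class, take the difference in the conductor-like model of acetonitrile to be its value in the gas phase: within 0.9 kcal/mol of that value eight times out of ten; the lower member stays the lower in 53 of 55 pairs that can be ranked; single reaction energies are shifted at least twice as much, 2.1 kcal/mol against 0.2 kcal/mol in the median; the 0.9 kcal/mol reflects how the differences scatter, not how accurate the continuum model is.

In this pair the difference changes by 0.3 kcal/mol, within the rule's 0.9 kcal/mol; and the ethyl member keeps the lower reaction energy from the gas phase to the conductor-like model of acetonitrile.

How often such an estimate holds was counted on some computed cases of the class; for further cases it may hold less often.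

With the geometries unchanged, a better level, ωB97M-V/def2-TZVP, gives gas-phase reaction energies of -49.6 kcal/mol for the ethyl member and -44.9 kcal/mol for the oxazol-2-yl member.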